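`C/[C:6](=[N:8]\c1ccccc1F)[O:3][c:5]1ccccc1`

The methyl group on C6, the phenyl ring on O3 and the fluorophenyl ring on N8 are the groups at the reacting atoms of `C/[C:6](=[N:8]\c1ccccc1F)[O:3][c:5]1ccccc1>>C[C:6]([N:8](c1ccccc1F)[c:5]1ccccc1)=[O:3]`.

The step drawn here, read from left to right, is a Chapman rearrangement.

What is the reactant, atom by atom? C6 has three partners: the methyl group, O3 through a single bond and N8 through a double bond. O3 links C6 to C5, and C5 is the ring carbon by which an unsubstituted phenyl ring is attached. N8 has two partners, C6 and a benzene ring. That ring carries one fluorine atom, on the carbon next to the one bound to N8. The drawing shows no formal charge anywhere in the molecule.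

Where does the phenyl ring go? C5-O3 breaks and C5-N8 forms, so one bond is lost and one new bond appears, and C5 is the ring atom in each of them. N8 now bears three carbon atoms: C6, C5 and the carbon of the fluorophenyl ring.

What becomes of the link between O3, C6 and N8? O3-C6 rises to a double bond and C6-N8 drops to a single bond. O3 now bears C6 alone, and C6 is the carbonyl carbon of the amide `CC(=O)N(c1ccccc1)c1ccccc1F`, with its methyl group still in place.

Does anything else change in the drawing? Both six-membered rings keep all their atoms, the fluorine atom stays on its ring, and no hydrogen moves.

Geometries from B3LYP-D3(BJ)/def2-SVP; on them electronic energies in the gas phase, barriers from the reactant at its lowest located minimum. The barrier of this step: 42.1 kcal/mol at B3LYP-D3(BJ)/def2-SVP; 41.7 kcal/mol at B3LYP-D3(BJ)/def2-TZVP; the move, -0.4 kcal/mol. That move has a median of -0.5 kcal/mol in its class (102 steps computed alike) and runs from -1.8 kcal/mol to +0.1 kcal/mol in eight of ten: this step lies inside that span. The class's median move, -0.5 kcal/mol, is small: what counts on a next step of this class computed alike is the allowance: the barrier at B3LYP-D3(BJ)/def2-SVP with the median added came within 1.3 kcal/mol of the barrier at B3LYP-D3(BJ)/def2-TZVP in eight of ten or more of these steps. For this step too the sum came within the allowance: 41.6 kcal/mol, 0.1 kcal/mol from its barrier at B3LYP-D3(BJ)/def2-TZVP.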